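`O=[C:4]1[CH2:9]/[C:6](=C\c2ccncc2)[O:2]1`

You start with the bonds: what has to happen to C9-C6 and C4-O2 in `O=[C:4]1[CH2:9]/[C:6](=C\c2ccncc2)[O:2]1>>O=[C:4]=[CH2:9].C(c1ccncc1)=[C:6]=[O:2]`? As drawn, from left to right, this step is a [2+2] cycloreversion of a 4-alkylidene beta-lactone to two ketenes. Both of these bonds break, and no new pair of atoms is joined. What is the reactant? It is a four-membered ring of C4, C9, C6 and O2. C4 carries a carbonyl oxygen outside the ring and is joined to O2 and to C9. C9 is a methylene group with two hydrogens. C6 is joined to O2 and to C9, and it carries a double bond to a carbon outside the ring; that carbon has one hydrogen and bears a pyridine ring, attached through the carbon opposite the ring nitrogen. What stands on the other side? C9-C4 rises to a double bond, and you have `[CH2:9]=[C:4]=O`, the ketene with C4 between its oxygen and the methylene end. O2-C6 rises to a double bond too, and you have `[O:2]=[C:6]=Cc1ccncc1`, the ketene in which C6 stands between O2 and the carbon that bears the pyridine ring.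

The zero of every barrier is the reactant at its lowest located minimum; the geometries are those optimised in the gas phase, and a solvent model enters by single-point energies on them; the barriers told here are electronic energies, all at B3LYP-D3(BJ)/def2-SVP. The barrier of this step is 47.5 kcal/mol in the gas phase, 44.4 kcal/mol in a conductor-like polarizable continuum model of toluene, and the shift is -3.1 kcal/mol. With 55 steps of this class counted, the same change of medium shifts the barrier by -2.5 kcal/mol in the median, and by -3.6 kcal/mol to -1.5 kcal/mol in eight of ten; this step belongs to those counted and lies within that span. With a further step of the class in view, the estimate of the barrier in the conductor-like model of toluene is the value in the gas phase less 2.5 kcal/mol, the margin being 1.1 kcal/mol (so far does the span reach from its median); the margin is as wide as the shift scatters in the class and says nothing of a model's accuracy. Taking this step as the case, 47.5 kcal/mol less 2.5 kcal/mol is 45.0 kcal/mol, beside 44.4 kcal/mol computed in the conductor-like model of toluene, and that leaves 0.6 kcal/mol, inside the margin; had nothing been taken off, 3.1 kcal/mol would lie between the two.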